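`C=C[C:7]#[N+:8][O-:3].O=C/[CH:4]=[CH:6]/C(F)(F)F`

Every member starts from the same small molecule, `C=C[C:7]#[N+:8][O-:3]`, whose carbon C7 carries a vinyl group and is joined through N8 to O3. Its partner holds a double bond between C4 and C6. C4 carries the formyl group in all four members, and C6 carries the group that varies.

Which bonds change? Two bonds form, C7-C6 and O3-C4, and the atoms C7, N8, O3, C4 and C6 make up a ring of five atoms at the transition state. C6-C4 drops to a single bond, and C7-N8 goes from triple as drawn to double as drawn. In the trifluoromethyl member the change is `C=C[C:7]#[N+:8][O-:3].O=C/[CH:4]=[CH:6]/C(F)(F)F>>C=C[C:7]1=[N:8][O:3][C@@H:4](C=O)[C@@H:6]1C(F)(F)F`. The vinyl group stays on C7 and the formyl group stays on C4, both outside the new ring.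

What differs, then, and how close to the reacting atoms does it sit? The variation stands directly on C6, one of the two carbons of the partner that take a new bond. In two members a carbon joins the group to C6: the trifluoromethyl group in `O=C/[CH:4]=[CH:6]/C(F)(F)F`, with three fluorines on that carbon, and the 2-furyl ring in `O=C/[CH:4]=[CH:6]/c1ccco1`, a ring of five atoms with one oxygen. In the other two a heteroatom sits on C6: the oxygen of the methoxy group in `CO/C=C/C=O` and the chlorine atom in `O=C/C=C/Cl`.

What order of barriers might one guess from these drawings? The forecaster reasoned that two things at C6 would count: the pull of the group on the electrons of the double bond, and the room it would take up in the path of C7. The forecaster expected that the chloro member would have the lowest barrier, with a small group that should pull electrons by induction. The trifluoromethyl group should pull harder, but the forecaster judged that its size at the attacked carbon would cost a little more than the extra pull would gain. That reasoning would put it second. The forecaster thought that the 2-furyl group would be a mild donor that would give up conjugation as C6 pyramidalized, and it expected third place for that member. The methoxy group should push electrons toward C6 and stabilise the reactant, and the forecaster expected that this member would have the highest barrier.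

How high are the barriers, then? For all that comes now, the level is ωB97M-V/def2-TZVP//B3LYP-D3(BJ)/def2-SVP in the gas phase and the energies are given in electronic energy, unless something else is named; a barrier is counted from the separated molecules. The blind forecast that the barriers would rise in the order the chloro member, the trifluoromethyl member, the 2-furyl member and the methoxy member does not hold: in rising order of the barrier in electronic energy above the separated molecules at ωB97M-V/def2-TZVP//B3LYP-D3(BJ)/def2-SVP in the gas phase: the trifluoromethyl member, 10.1 kcal/mol; the chloro member, 13.6 kcal/mol, and the 2-furyl member, 14.6 kcal/mol, about the same; the methoxy member, 17.4 kcal/mol. The four members span a range of 7.3 kcal/mol between the lowest and the highest value of the barrier in electronic energy above the separated molecules at ωB97M-V/def2-TZVP//B3LYP-D3(BJ)/def2-SVP in the gas phase in the series.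

Now the reaction energies. In rising order of the reaction energy in electronic energy between the separate, relaxed molecules of the two sides at ωB97M-V/def2-TZVP//B3LYP-D3(BJ)/def2-SVP in the gas phase: the trifluoromethyl member, -47.0 kcal/mol, and the chloro member, -46.2 kcal/mol, about the same; the 2-furyl member, -42.4 kcal/mol; the methoxy member, -38.9 kcal/mol. Does the barrier go along with the reaction energy?

Among the four members, in every pair that differs in both, the lower barrier in electronic energy above the separated molecules at ωB97M-V/def2-TZVP//B3LYP-D3(BJ)/def2-SVP in the gas phase goes with the lower reaction energy between the separate, relaxed molecules of the two sides; in one further pair the barrier differs though the reaction energy does not.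

Next comes the saddle point itself. Bond orders are Wiberg bond orders in the IAO basis and charges are IAO charges, at B3LYP-D3(BJ)/def2-SVP. The transition state is early in all four members. How long is the C7-C6 distance in each member? In rising order of the length of C7-C6 at the transition state: the methoxy member, 2.04 Å; the 2-furyl member, 2.08 Å, and the chloro member, 2.09 Å, about the same; the trifluoromethyl member, 2.17 Å. Does the barrier go along with that distance?

Among the four members, in every pair that differs in both, the lower barrier in electronic energy above the separated molecules at ωB97M-V/def2-TZVP//B3LYP-D3(BJ)/def2-SVP in the gas phase goes with the longer C7-C6 distance at the transition state.

The other new bond, O3-C4, is the next thing to look at. The optimised structures have O3-C4 measuring 2.31 Å at the transition state of the trifluoromethyl member and O3-C4 measuring 2.33 Å at the transition state of the methoxy member. The remaining two have O3-C4 measuring 2.29 Å at the transition state of the 2-furyl member and O3-C4 measuring 2.35 Å at the transition state of the chloro member. For one member the two bonds can be set against each other: at the transition state of the methoxy member, C7-C6 is further along than O3-C4.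

What charge does C6, the carbon that bears the varied group, carry at the saddle point? In rising order of the charge on C6 at the transition state: the trifluoromethyl member, -0.19 e; the 2-furyl member, -0.14 e, and the chloro member, -0.13 e, about the same; the methoxy member, 0.08 e. Does the barrier go along with that charge?

Among the four members, in every pair that differs in both, the lower barrier in electronic energy above the separated molecules at ωB97M-V/def2-TZVP//B3LYP-D3(BJ)/def2-SVP in the gas phase goes with the more negative charge on C6 at the transition state.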